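`CN(C)C(=O)c1cccc([C:3]2=[CH:9][C:6](=[O:1])[C:10](=[O:5])[O:8]2)c1`

C3 carries the aryl ring, and that ring bears a dimethylamide group. C3 is also bonded to the ring oxygen O8. C9 carries one hydrogen and sits next to C3. C6 holds the ketone oxygen O1. C10 holds O5 and stands between C6 and O8. That gives a five-membered ring: C3, C9, C6, C10, O8. Here is the step: `CN(C)C(=O)c1cccc([C:3]2=[CH:9][C:6](=[O:1])[C:10](=[O:5])[O:8]2)c1>>CN(C)C(=O)c1cccc([C:3]([CH:9]=[C:6]=[O:1])=[O:8])c1.[C-:10]#[O+:5]`. The step drawn here, read from left to right, is a loss of carbon monoxide from a furan-2,3-dione to an alpha-oxoketene.

I read two breaks off the drawing: O8-C10 and C10-C6. Both sit on C10, so C10 leaves with O5 as carbon monoxide. On the right of the arrow, O8-C3 is drawn double. C9-C3 is drawn single there, C6-C9 is drawn double, and C10-O5 is drawn triple.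

Now the forecast from the structures. The forecaster reasoned that the whole shift would be one event. It expected O8-C10 to go first. The forecaster reasoned that the neighbouring carbonyl should weaken this bond. It argued that O8 could donate into C3 once the bond lengthened. C10-C6 would then be the final link and should cleave as the ketene finished forming. The forecaster judged the barrier from the loss of a stable small molecule out of the ring. It expected the transition state near the middle of the path, because it thought the energy change would be roughly neutral to slightly uphill.

Now I walk the path. What follows is electronic energy at B3LYP-D3(BJ)/def2-SVP in the gas phase wherever nothing else is named, with each barrier counted from the minimum at the reactant end of the path. Bond orders are Wiberg bond orders in the IAO basis and charges are IAO charges.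

Where does the transition state lie? The transition state lies at 49% of the stretch of the path in which the bonds change. The blind forecast that the transition state would be central does not hold: judged by how far the bond changes have come, the transition state is late.

Next I check O8-C10 and C10-C6. 50% into the stretch of the path in which the bonds change, the electronic energy at B3LYP-D3(BJ)/def2-SVP in the gas phase stands at 28.2 kcal/mol above the minimum at the reactant end of the path; O8-C10 is 2.08 Å long (bond order 0.24), C10-C6 is 2.09 Å long (0.35).

How high is the top of the climb? The calculation gives a barrier of 28.2 kcal/mol in electronic energy above the minimum at the reactant end of the path at B3LYP-D3(BJ)/def2-SVP in the gas phase. Beside it I set a barrier of 27.9 kcal/mol in electronic energy above the minimum at the reactant end of the path at ωB97M-V/def2-TZVP//B3LYP-D3(BJ)/def2-SVP in the gas phase. For the height, the blind forecast of 29.0 kcal/mol for the barrier in electronic energy above the minimum at the reactant end of the path at B3LYP-D3(BJ)/def2-SVP in the gas phase lies 0.8 kcal/mol over the calculated value and counts as a hit.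

Do the two bonds go together or one after the other? The blind forecast that O8-C10 would change before C10-C6 along the path holds: along the path C10-C6 lags behind O8-C10. O8-C10 is half changed at 26% of the stretch of the path in which the bonds change, and C10-C6 is half changed at 43% of that stretch. On the shape of the path, the blind forecast that the path would run in one stage holds: along the path the bonds change in one stage.

I go on and check O8-C10 and C10-C6 once more. 97% into the stretch of the path in which the bonds change, the electronic energy at B3LYP-D3(BJ)/def2-SVP in the gas phase stands at 23.2 kcal/mol above the minimum at the reactant end of the path; O8-C10 is 2.46 Å long (bond order 0.07), C10-C6 is 2.69 Å long (0.05).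

The point at 97% of that stretch is not the path's end: its energy stands 4.3 kcal/mol above the minimum at the product end of the path. Then comes a reaction energy in electronic energy between the minima at the two ends of the path at B3LYP-D3(BJ)/def2-SVP in the gas phase that comes to 18.9 kcal/mol. At this level and between these minima, the step is further uphill than the forecaster's guess of roughly neutral to slightly uphill.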